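`C[N+:5](=[CH2:6])[N-:4]C(=O)c1ccccc1.CS[C:7]#[CH:1]`

Two bonds have to be made, C6-C1 and N4-C7, in the reaction as drawn: `C[N+:5](=[CH2:6])[N-:4]C(=O)c1ccccc1.CS[C:7]#[CH:1]>>CS[C:7]1=[CH:1][CH2:6][N:5](C)[N:4]1C(=O)c1ccccc1`.

As drawn, from left to right, this step is a 1,3-dipolar cycloaddition of an azomethine imine to an alkyne.

What does the first molecule bring to these bonds? It has a chain of three labelled atoms, C6, N5 and N4. C6 is a methylene end, with two hydrogens, joined to N5 by a double bond. N5 bears the formal positive charge and a methyl group. N4 bears the formal negative charge and a benzoyl group.

What does the second molecule bring? It is a terminal alkyne, with a triple bond between C1 and C7. C1 carries one hydrogen, and C7 carries a methylthio group through its sulfur.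

Which end meets which? C6-C1 joins the methylene end to the alkyne carbon with the hydrogen. N4-C7 joins the nitrogen with the benzoyl group to the alkyne carbon with the methylthio group. The benzoyl and methylthio groups stand on neighbouring atoms on the product side.

What does the product side hold? It holds one molecule, built on a five-membered ring.

And what is gone? No bond is broken outright. C6-N5 drops to a single bond. C1-C7, a triple bond in the alkyne, is a double bond in the product. Neither N5 nor N4 carries a formal charge in the product.

A reaction energy here is the product side's energy less the reactant side's, taken between the separate, relaxed molecules of the two sides; in this class two molecules become one; geometries, harmonic frequencies and energies are all computed at B3LYP-D3(BJ)/def2-SVP in the gas phase.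

This step has an electronic reaction energy of -59.2 kcal/mol; with zero-point energy it stands at -55.2 kcal/mol: a correction of +4.0 kcal/mol.

The correction is a change in zero-point energy, the energy that every vibration keeps even at absolute zero: two molecules end as one, so free motion has turned into further vibrations, and the product side holds more zero-point energy.

For the 22,029 computed steps of whatever class in which two molecules become one, the largest with 28 non-hydrogen atoms, the correction has a median of +4.5 kcal/mol, and four in five lie between +3.4 kcal/mol and +5.6 kcal/mol; so a step of no known class is estimated by its electronic reaction energy plus 4.5 kcal/mol, with 1.1 kcal/mol as the margin. That margin comes from the classes counted, most of them cycloadditions, and holds less often outside them.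

+4.4 kcal/mol is the median correction of 137 counted steps of this one class; four in five of them lie from +4.0 kcal/mol to +4.7 kcal/mol; the step told here stands at the lower end of that range.

With the class known, add 4.4 kcal/mol to a further step's electronic reaction energy to get the one with zero-point energy, with a margin of 0.4 kcal/mol (how far that range reaches from its median); such a margin covers the correction alone and says nothing of how accurate either reaction energy is.

For this step the count of molecules alone leads to -54.7 kcal/mol, the calculation to -55.2 kcal/mol: a gap of 0.5 kcal/mol, inside the count's margin of 1.1 kcal/mol.

The class's rule on this step: -59.2 kcal/mol plus 4.4 kcal/mol gives -54.8 kcal/mol, 0.4 kcal/mol from the computed -55.2 kcal/mol, inside the class's margin of 0.4 kcal/mol; on this step the class's rule is the closer of the two.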